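`N#Cc1cccc([C:8]2=[C:4](C(F)(F)F)[C@H:1]3CC[C@@H:5]2[C:7]3=[O:2])c1`

The structures carry a trifluoromethyl group on C4 and an aryl ring with a cyano group on C8, the two alkene carbons of `N#Cc1cccc([C:8]2=[C:4](C(F)(F)F)[C@H:1]3CC[C@@H:5]2[C:7]3=[O:2])c1>>N#Cc1cccc([C:8]2=[CH:5]CC[CH:1]=[C:4]2C(F)(F)F)c1.[C-:7]#[O+:2]`. C4 stands next to the bridgehead C1, and C8 stands next to the bridgehead C5. The ketone carbon C7 joins C1 and C5, and a chain of two methylene groups links the same bridgeheads. Reading to the right, C1-C7 and C5-C7 break, and C7 leaves with O2 as carbon monoxide. C1-C4 rises to a double bond, as does C8-C5, while C4-C8 drops to a single bond and C7-O2 rises to a triple bond.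

The step drawn here, read from left to right, is a cheletropic loss of carbon monoxide from a cyclic ketone to a diene.

The forecaster pictured the electrons of the two breaking bonds flowing into the alkene. The forecaster reasoned that a compressed bridge would give an early transition state and a modest barrier. The forecaster argued that the new conjugated diene and the strong triple bond of carbon monoxide would drive the step. The forecaster concluded that the reaction energy would be clearly exothermic.

To put a number on the climb, energies are given in electronic energy at ωB97M-V/def2-TZVP//B3LYP-D3(BJ)/def2-SVP in the gas phase, unless something else is named, and a barrier is counted from the reactant at its lowest located minimum. The calculation finds a barrier in electronic energy above the reactant at its lowest located minimum at ωB97M-V/def2-TZVP//B3LYP-D3(BJ)/def2-SVP in the gas phase that comes to 37.4 kcal/mol. On the height of this saddle point, the blind forecast of 14.0 kcal/mol for the barrier in electronic energy above the reactant at its lowest located minimum at ωB97M-V/def2-TZVP//B3LYP-D3(BJ)/def2-SVP in the gas phase came out 23.4 kcal/mol too low.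

That figure is a bare electronic energy, and the other kinds of energy can be taken in turn. Zero-point energy is the vibrational energy that a molecule keeps even at absolute zero. Including it gives a barrier in electronic energy with zero-point energy above the reactant at its lowest located minimum at ωB97M-V/def2-TZVP//B3LYP-D3(BJ)/def2-SVP in the gas phase that comes to 34.8 kcal/mol. The same correction can be followed at the level of the geometries: going from electronic energy to electronic energy with zero-point energy at B3LYP-D3(BJ)/def2-SVP in the gas phase lowers the barrier, counted from the reactant at its lowest located minimum, by 2.6 kcal/mol. Enthalpy comes next, with a barrier in enthalpy above the reactant at its lowest located minimum at ωB97M-V/def2-TZVP//B3LYP-D3(BJ)/def2-SVP in the gas phase that comes to 35.3 kcal/mol. There, going from electronic energy to enthalpy at B3LYP-D3(BJ)/def2-SVP in the gas phase lowers the barrier, counted from the reactant at its lowest located minimum, by 2.2 kcal/mol. The free energy brings a barrier in free energy (harmonic, 1 atm) above the reactant at its lowest located minimum at ωB97M-V/def2-TZVP//B3LYP-D3(BJ)/def2-SVP in the gas phase that comes to 33.9 kcal/mol. Its counterpart at the level of the geometries is plain: going from electronic energy to free energy (harmonic, 1 atm) at B3LYP-D3(BJ)/def2-SVP in the gas phase lowers the barrier, counted from the reactant at its lowest located minimum, by 3.6 kcal/mol. The treatment of the low modes leads to a barrier in free energy (low modes after Grimme, 1 atm) above the reactant at its lowest located minimum at ωB97M-V/def2-TZVP//B3LYP-D3(BJ)/def2-SVP in the gas phase that comes to 34.3 kcal/mol. The other standard state yields a barrier in free energy (harmonic, 1 M) above the reactant at its lowest located minimum at ωB97M-V/def2-TZVP//B3LYP-D3(BJ)/def2-SVP in the gas phase that comes to 33.9 kcal/mol. With both choices made, the saddle point stands at a barrier in free energy (low modes after Grimme, 1 M) above the reactant at its lowest located minimum at ωB97M-V/def2-TZVP//B3LYP-D3(BJ)/def2-SVP in the gas phase that comes to 34.3 kcal/mol.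

The structures now stay fixed while the method varies. Keeping the structures of the saddle point and of the minima on both sides as B3LYP-D3(BJ)/def2-SVP gave them, the barrier in electronic energy above the reactant at its lowest located minimum in the gas phase is 35.0 kcal/mol at B3LYP-D3(BJ)/def2-SVP, 33.9 kcal/mol at B3LYP-D3(BJ)/6-31G(d), 39.2 kcal/mol at PBE0-D3(BJ)/def2-TZVP, 39.9 kcal/mol at ωB97X-D/def2-TZVP and 37.4 kcal/mol at ωB97M-V/def2-TZVP. Three comparisons start from the level that supplied the geometries. For the smaller basis, in electronic energy in the gas phase, the change from B3LYP-D3(BJ)/def2-SVP to B3LYP-D3(BJ)/6-31G(d)//B3LYP-D3(BJ)/def2-SVP lowers the barrier, counted from the reactant at its lowest located minimum, by 1.1 kcal/mol. For the hybrid functional with the triple-zeta basis, in electronic energy in the gas phase, the change from B3LYP-D3(BJ)/def2-SVP to PBE0-D3(BJ)/def2-TZVP//B3LYP-D3(BJ)/def2-SVP raises the barrier, counted from the reactant at its lowest located minimum, by 4.2 kcal/mol. For the range-separated functional, in electronic energy in the gas phase, the change from B3LYP-D3(BJ)/def2-SVP to ωB97X-D/def2-TZVP//B3LYP-D3(BJ)/def2-SVP raises the barrier, counted from the reactant at its lowest located minimum, by 5.0 kcal/mol.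

The step leads to the diene and carbon monoxide. The path ends with a reaction energy in electronic energy between the minima at the two ends of the path at ωB97M-V/def2-TZVP//B3LYP-D3(BJ)/def2-SVP in the gas phase that comes to 5.2 kcal/mol. The step also shows a reaction energy in electronic energy between the minima at the two ends of the path at B3LYP-D3(BJ)/def2-SVP in the gas phase that comes to 7.5 kcal/mol. The products have a reaction energy in electronic energy between the separate, relaxed molecules of the two sides at ωB97M-V/def2-TZVP//B3LYP-D3(BJ)/def2-SVP in the gas phase that comes to 7.5 kcal/mol. The blind forecast of -25.0 kcal/mol for the reaction energy in electronic energy between the separate, relaxed molecules of the two sides at ωB97M-V/def2-TZVP//B3LYP-D3(BJ)/def2-SVP in the gas phase came out 32.5 kcal/mol too low.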